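Student: How high is the barrier of this step, and what should I allow for on the next one of its kind?

Tutor: Let us take it patiently and begin with the reaction as drawn: `C[C:4](=[O:1])[CH:2]=[C:5]=[O:10].C[C:7](c1cccc([N+](=O)[O-])c1)=[O:3]>>C[C:4]1=[CH:2][C:5](=[O:10])[O:3][C@:7](C)(c2cccc([N+](=O)[O-])c2)[O:1]1`. As drawn, from left to right, this step is a [4+2] cycloaddition of an alpha-oxoketene with a carbonyl compound to a 1,3-dioxin-4-one.

Look at the groups on the left-hand molecule, `C[C:4](=[O:1])[CH:2]=[C:5]=[O:10]`. C4 bears a methyl group and the ketone oxygen O1. C2, next to it, bears one hydrogen. C5 is the ketene carbon, joined only to C2 and to O10. The reacting unit therefore has four atoms in a row: O1, C4, C2 and C5.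

The other molecule, `C[C:7](=[O:3])c1cccc([N+](=O)[O-])c1`, is a ketone. Its carbonyl carbon C7 bears a methyl group and a benzene ring, and that ring carries a nitro group meta to the point where C7 is attached. O3 is the carbonyl oxygen, and it bears nothing else. This ketone brings two atoms to the reaction, C7 and O3.

Now read across the arrow. Two bonds form: O1-C7 joins the oxygen of the first molecule to the ketone carbon, and C5-O3 joins the ketene carbon to the ketone oxygen. O1-C4 drops to a single bond, C7-O3 drops to a single bond, C2-C5 drops to a single bond, and C4-C2 rises to a double bond. No bond breaks as drawn.

What is new in `C[C:4]1=[CH:2][C:5](=[O:10])[O:3][C@:7](C)(c2cccc([N+](=O)[O-])c2)[O:1]1` is a six-membered ring of O1, C4, C2, C5, O3 and C7. C7 is now a stereocentre bearing two ring oxygens, its methyl group and its aryl ring, and C5 keeps O10 as a carbonyl oxygen.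

The geometries come from B3LYP-D3(BJ)/def2-SVP; the barriers, electronic energies in the gas phase, count from the complex of the two partners. Counted from the separated molecules this step's barrier at B3LYP-D3(BJ)/def2-SVP is negative, -1.6 kcal/mol: the two first bind to a complex 10.2 kcal/mol below them, and the saddle point still lies below where they started; so the barriers here count from that complex. The depth of the complex is no sharp number here: in a double-zeta basis close partners borrow each other's basis functions, and that lowers both the complex and the transition state by a few kcal/mol against the separated molecules. At B3LYP-D3(BJ)/def2-SVP this step's barrier is 8.6 kcal/mol, at ωB97M-V/def2-TZVP 12.6 kcal/mol: a move by +4.0 kcal/mol. The 248 steps of its class computed alike show +3.2 kcal/mol in the median for that change, eight of ten between +2.1 kcal/mol and +3.8 kcal/mol: this step lies over the upper end of that span. For a next step of this class computed alike: add the class's median to the barrier at B3LYP-D3(BJ)/def2-SVP and allow for 1.1 kcal/mol: in eight of ten or more of these steps the sum lay that near the barrier at ωB97M-V/def2-TZVP. On this step itself 8.6 kcal/mol with the median added gives 11.8 kcal/mol, 0.8 kcal/mol from the 12.6 kcal/mol at ωB97M-V/def2-TZVP: within that allowance; that allowance is the span's longer side: a step can lie beyond the nearer end of the span and within the allowance; taken as it is, the barrier at B3LYP-D3(BJ)/def2-SVP misses that at ωB97M-V/def2-TZVP by 4.0 kcal/mol; this step is itself among the 248 steps counted.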